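`C[C:5](C)=[O+:9][O-:3].N#CCC(CC#N)[SH:8]`

Two methyl groups sit on C5 in `C[C:5](C)=[O+:9][O-:3]`. C5 is doubly bonded to O9, which carries a formal positive charge and is joined to O3, which carries a formal negative charge. In `N#CCC(CC#N)[SH:8]`, S8 bears H8 and stands on a carbon that carries two cyanomethyl groups. The reaction as drawn is `C[C:5](C)=[O+:9][O-:3].N#CCC(CC#N)[SH:8]>>C[C:5](C)([O:9][OH:3])[S:8]C(CC#N)CC#N`.

As drawn, from left to right, this step is an addition of the S-H bond of a single thiol molecule across a carbonyl oxide, computed in the gas phase.

Reading the two sides against each other, C5-S8 forms, O3-H8 forms, and S8-H8 breaks. Each new bond joins an atom of one partner to an atom of the other: the carbon and the terminal oxygen of the carbonyl oxide take up the sulfur and the hydrogen of the thiol. C5-O9 drops to a single bond. In the product C5 holds two methyl groups, O9 and S8, and O9 is joined to O3, which bears the former H8. H8 is the one hydrogen that moves as drawn, and the methyl and cyanomethyl groups stand alike on both sides.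

To follow this along the path, unless something else is named, an energy here is an electronic energy at B3LYP-D3(BJ)/def2-SVP in the gas phase and a barrier is counted from the complex of the two partners. For the state of each bond, by bond order is meant the Wiberg bond order in the IAO basis, by charge the IAO charge.

Where on the path does the transition state lie? The transition state comes at 18% of the stretch of the path in which the bonds change. The atoms to look at there are H8, with its two partners O3 and S8, and C5. 18% of the way along the stretch of the path in which the bonds change, the electronic energy at B3LYP-D3(BJ)/def2-SVP in the gas phase lies 9.5 kcal/mol above the complex of the two partners; C5-S8 measures 2.92 Å (bond order 0.16), O3-H8 measures 1.24 Å (0.42), S8-H8 measures 1.65 Å (0.52). The climb to the transition state comes out as a barrier of 9.5 kcal/mol above the complex of the two partners, in electronic energy at B3LYP-D3(BJ)/def2-SVP in the gas phase. Beside it stands a barrier of 10.2 kcal/mol above the complex of the two partners, in electronic energy at ωB97M-V/def2-TZVP//B3LYP-D3(BJ)/def2-SVP in the gas phase.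

How far have the three forming and breaking bonds come at the transition state? The three forming and breaking bonds have made 35% of their change in bond order at the transition state, on average: by that measure (under 40% early, over 60% late) it is early; where it lies on the way, in per cent of the stretch, is another measure.

How do these bonds stand against each other at that point? At the transition state, O3-H8 is further along than C5-S8, and at the transition state, O3-H8 and S8-H8 are about equally far along.

Do the bonds change together or one after the other? Along the path O3-H8 and S8-H8 change together, and along the path O3-H8 changes before C5-S8. The path has a single stage.

At which place in the stretch does each bond reach the midpoint of its change? O3-H8 reaches half of its change at 19% of the stretch of the path in which the bonds change, S8-H8 reaches half of its change at 19% of that stretch, and C5-S8 reaches half of its change at 48% of that stretch.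

How do C5-S8, O3-H8 and S8-H8 stand at the far end of the stretch? 99% of the way along the stretch of the path in which the bonds change, the electronic energy at B3LYP-D3(BJ)/def2-SVP in the gas phase lies 8.3 kcal/mol below the complex of the two partners; C5-S8 measures 1.99 Å (bond order 0.86), O3-H8 measures 0.98 Å (0.82), S8-H8 measures 2.46 Å (0.06). The point at 99% of that stretch is not the path's end: its energy stands 9.5 kcal/mol above the minimum at the product end of the path. For the step as a whole, the calculation gives a reaction energy of -17.8 kcal/mol between the minima at the two ends of the path, in electronic energy at B3LYP-D3(BJ)/def2-SVP in the gas phase.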